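How high is the barrier for this step, and what does its transition state look like?

Let us start with what a forecaster could see, and what stayed hidden from it. It had the structures, the bonds that change, the level, the medium and your question, and it had no number of the calculation. The step it looked at is this one: `O=[N+]([O-])c1ccc([C:4]2=[CH:8][C@H:3]3[C:7](=O)[O:2][C@@H:11]2[C:9](C(F)(F)F)=[CH:1]3)cc1>>O=[C:7]=[O:2].O=[N+]([O-])c1ccc(-[c:4]2[cH:11][c:9](C(F)(F)F)[cH:1][cH:3][cH:8]2)cc1`.

The step drawn here, read from left to right, is a retro-Diels-Alder loss of carbon dioxide from the bicyclic adduct of a 2-pyrone and an alkyne.

Read the left side slowly. A six-membered ring runs through C3, C8, C4, C11, C9 and C1, with double bonds between C8 and C4 and between C1 and C9. C4 carries the nitrophenyl group and C9 carries the trifluoromethyl group. C3 and C11 are bridgeheads, joined by a two-atom bridge of the carbonyl carbon C7 and the ring oxygen O2. The bonds C3-C7 and C11-O2 break. C7 and O2 leave as carbon dioxide, and the six-membered ring remains as a benzene ring bearing both groups.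

Now follow the forecaster's thinking. The forecaster reasoned that a carbon with two bonds to oxygen already would reach the linear geometry of carbon dioxide smoothly. It reasoned that the nitrophenyl and trifluoromethyl groups would pull density out of the diene part and lower the barrier. The forecaster judged that a real barrier would still remain. For the two bonds it expected an unequal stretch. The forecaster thought the carbon-oxygen bond at C11 would be weaker and more polar and would stretch the further. It expected the stiffer C3-C7 to stretch less. The forecaster reasoned that so strongly exergonic a step should reach its transition state early and not at a central point.

Now turn to the calculation. The level is ωB97M-V/def2-TZVP//B3LYP-D3(BJ)/def2-SVP in the gas phase and the energies are given in free energy (harmonic, 1 M), unless something else is named; a barrier is counted from the minimum at the reactant end of the path. For the climb, the calculation gives an 18.4 kcal/mol barrier in free energy (harmonic, 1 M) above the minimum at the reactant end of the path at ωB97M-V/def2-TZVP//B3LYP-D3(BJ)/def2-SVP in the gas phase. The blind forecast of 25.0 kcal/mol for the barrier in free energy (harmonic, 1 M) above the minimum at the reactant end of the path at ωB97M-V/def2-TZVP//B3LYP-D3(BJ)/def2-SVP in the gas phase lies 6.6 kcal/mol over the calculated value. The path has a single stage. The whole step carries a reaction energy of -53.6 kcal/mol in free energy (harmonic, 1 M) between the minima at the two ends of the path at ωB97M-V/def2-TZVP//B3LYP-D3(BJ)/def2-SVP in the gas phase.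

Next comes the geometry of the carbon-carbon bond. The optimised structures have C3-C7 at 1.55 Å at the reactant end of the path and C3-C7 at 1.79 Å at the transition state. The forecast of 2.05 Å for C3-C7 is 0.26 Å longer than the calculated value. The carbon-oxygen bond starts with C11-O2 at 1.46 Å at the reactant end of the path and reaches C11-O2 at 1.90 Å at the transition state. The forecast of 2.15 Å for C11-O2 is 0.25 Å longer than the calculated value.

Lengths are one gauge of this structure, and bond orders are another. By bond order is meant the Wiberg bond order in the IAO basis, by charge the IAO charge, at B3LYP-D3(BJ)/def2-SVP. The bond order of C3-C7 at the transition state, 0.60, is larger than that of C11-O2, 0.47. Look next at the six-membered ring. Its two drawn double bonds show a C1-C9 bond order of 1.65 at the transition state and a C8-C4 bond order of 1.62. Two of its drawn single bonds show a C3-C1 bond order of 1.12 and a C11-C4 bond order of 1.13. Inside the departing unit stands an O2-C7 bond order of 1.41.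

Return now to the two breaking bonds. C3-C7 stands at 33% of its change in bond order, and C11-O2 stands at 48% of its change in bond order. The two breaking bonds have made 41% of their change in bond order on average, with a synchronicity of 0.81 at the transition state. As to where this structure sits along the path, the blind forecast that the transition state would be early does not hold: the transition state is central.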